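Start where the forecaster started, with the structures: `c1ccc([C:2]#[N+:5][S-:9])cc1.Clc1cccc([C:7]#[CH:4])c1>>Clc1cccc(-[c:7]2[c:2](-c3ccccc3)[n:5][s:9][cH:4]2)c1`. The forecaster thought that the two new bonds should not form to the same extent. As drawn, from left to right, this step is a 1,3-dipolar cycloaddition of a nitrile sulfide to an alkyne. Partner A is `[S-:9][N+:5]#[C:2]c1ccccc1`, which bears C2, N5 and S9, and partner B is `[CH:4]#[C:7]c1cccc(Cl)c1`, which bears C4 and C7. Now read the drawing with me. C2 carries the phenyl ring, N5 stands in the middle of partner A with its formal positive charge, and S9 at the other end has the formal negative charge. In partner B, C7 carries the chlorinated ring and C4 carries the hydrogen. The bonds that form are C2-C7 and S9-C4, and you can see that each joins an end of one partner to an end of the other.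

So what would you have guessed for those two distances at the saddle point? The forecaster reasoned that C2 and C7 would bring two compact, well-matched orbitals into contact. It reasoned that the phenyl on C2 and the aryl on C7 would both delocalize developing charge. The forecaster concluded that C2-C7 should be the more advanced bond. Sulfur was thought to be large and soft, with an overlap reaching across a longer distance. The forecaster expected S9-C4 to lag and to stay clearly longer than C2-C7 at the saddle point.

And the height of the barrier? The forecaster judged partner A to be a rather reactive molecule. It reasoned that the strongly exothermic closing of the ring should hold the barrier down. What about the position of the saddle point along the path? The forecaster concluded that partial bond formation and so exothermic an outcome should place it early.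

Now you turn to the calculation. How many stages does it find? The path has a single stage. Take the carbon-carbon contact at the saddle point. The optimised structure has a C2-C7 distance of 2.42 Å at the transition state. The forecast of 2.22 Å for C2-C7 came out 0.20 Å too short. Move to the sulfur end, where the calculation locates an S9-C4 distance of 2.48 Å. The forecast of 2.58 Å for S9-C4 came out 0.10 Å too long, which counts as a hit. Where do these bonds end up? Compare a C2-C7 distance of 1.45 Å at the product end of the path and an S9-C4 distance of 1.72 Å.

Distance is one measure and bonding is another: the bond orders are of Wiberg's kind, in the IAO basis and the charges are IAO charges, at B3LYP-D3(BJ)/def2-SVP. On that scale, the saddle point has C2-C7 with a bond order of 0.20 at the transition state and S9-C4 with a bond order of 0.34. The drawn triple bonds show C2-N5 with a bond order of 2.18 and C7-C4 with a bond order of 2.50. How far is that along the way to the product? C2-C7 stands at 17% of its change in bond order, and S9-C4 stands at 27% of its change in bond order. The blind forecast that C2-C7 would lead and S9-C4 would lag does not hold: S9-C4 is the more advanced bond. The two forming bonds have made 22% of their change in bond order on average, and the calculation reports a synchronicity of 0.76 at the transition state. The blind forecast that the transition state would be early holds: the saddle point is early.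

Has charge moved between the partners? Partner A has given up 0.13 e of charge at the transition state, and partner B has taken up 0.13 e of charge at the transition state. Look at S9: a charge of -0.11 e on S9 at the reactant end of the path stands beside a charge of 0.08 e on S9 at the transition state.

Energies come next, and the setting, unless another is named: electronic energy, ωB97M-V/def2-TZVP//B3LYP-D3(BJ)/def2-SVP, the gas phase, with a barrier measured from the complex of the two partners. Which orbital pairing lies closer? The gap from the HOMO of partner B to the LUMO of partner A at B3LYP-D3(BJ)/def2-SVP, 4.8 eV, is larger than the gap from the HOMO of partner A to the LUMO of partner B at B3LYP-D3(BJ)/def2-SVP, 4.4 eV. What does each partner pay to reach its saddle-point shape? The electronic distortion energy of partner B at B3LYP-D3(BJ)/def2-SVP in the gas phase, 10.3 kcal/mol, is smaller than that of partner A, 15.1 kcal/mol. The reply from their contact is an electronic interaction energy of -21.5 kcal/mol between the two distorted partners at the transition state at B3LYP-D3(BJ)/def2-SVP in the gas phase. Between the two ends of the path, the calculation has a -76.3 kcal/mol reaction energy at ωB97M-V/def2-TZVP//B3LYP-D3(BJ)/def2-SVP in the gas phase, in electronic energy, between the minima at the two ends of the path. Last comes the climb itself, and you can watch it across several functionals. One set of structures, the saddle point and the minima on both sides as optimised at B3LYP-D3(BJ)/def2-SVP, gives a barrier in electronic energy above the complex of the two partners in the gas phase of 15.4 kcal/mol at B3LYP-D3(BJ)/def2-SVP, 18.9 kcal/mol at M06-2X/6-311+G(d,p), 18.8 kcal/mol at M06-2X/6-31G(d), 13.7 kcal/mol at PBE0-D3(BJ)/def2-SVP and 17.5 kcal/mol at ωB97M-V/def2-TZVP. The blind forecast of 14.0 kcal/mol for the barrier in electronic energy above the complex of the two partners at ωB97M-V/def2-TZVP//B3LYP-D3(BJ)/def2-SVP in the gas phase came out 3.5 kcal/mol too low.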